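Study notes on one step, for later. The forecaster could see the structures, the bonds that change, the level, the medium and what was asked. It could see no number of the calculation: no barrier, no length, no bond order.

The step as drawn: `[H]/[N:4]=[N:9]/[C:8](C)(C)[C:3](=O)OC>>CO[C:3](=O)[NH:4][N:9]=[C:8](C)C`.

Reading the drawing: on the left, the carbonyl carbon C3 of the ester group sits on C8. C8 carries two methyl groups and is joined to N9, N9 is double-bonded to N4, and N4 carries the hydrogen. On the right, C3 sits on N4, N4 keeps its hydrogen, and C8 with its two methyl groups is double-bonded to N9. So N4-C3 forms, C3-C8 breaks, C8-N9 rises to a double bond and N4-N9 drops to a single bond.

The forecaster reasoned that the step would be one concerted shift of the ester group with no intermediate. It reasoned that the lone pair on N4 could add to the electrophilic carbon C3. The forecaster argued that the two methyl groups on C8 and the nitrogen lone pair on N9 should stabilise positive character developing at C8 as the C3-C8 bond weakens. Both features should lower the barrier relative to a plain alkyl shift. Breaking a carbon-carbon single bond through a bridged geometry should still be costly. The forecaster judged these two pulls and guessed one figure for the barrier. At the transition state the forecaster expected C3-C8 to be stretched beyond its normal single-bond length. The forecaster expected N4-C3 to be still long compared with the final bond in the product, and it guessed a figure for each of the two. The forecaster expected both partial bonds to be of comparable extent. It reasoned that the strongly downhill character should pull the transition state toward the reactant side, and that the bridged geometry should balance this. The forecaster concluded that the transition state would be central.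

Now the calculation. The reacting atoms form a ring of four atoms at the transition state: C3, C8, N9 and N4. The optimised structure has a single imaginary frequency of 721i cm-1. The breaking bond starts from C3-C8 at 1.54 Å at the reactant end of the path. Next comes C3-C8 at 1.98 Å at the transition state, and the forecast of 1.95 Å for C3-C8 came out 0.03 Å too short, which counts as a hit. Over on the forming side, the computed structure has N4-C3 at 1.54 Å, and the forecast of 1.85 Å for N4-C3 came out 0.31 Å too long. The finished bond has N4-C3 at 1.38 Å at the product end of the path.

Which of the two bonds carries the motion of the imaginary mode? C3-C8 makes up 75% of the stretching of the two forming and breaking bonds in the imaginary mode, and N4-C3 makes up 25% of the stretching of the two forming and breaking bonds in the imaginary mode.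

How far have the bonds come? By bond order is meant the Wiberg bond order in the IAO basis, by charge the IAO charge, at B3LYP-D3(BJ)/def2-SVP. The two bonds at C3 show a bond order of 0.78 for N4-C3 at the transition state and a bond order of 0.44 for C3-C8. These two partial bonds are less alike in extent than the forecaster expected, with N4-C3 the fuller bond. The other two bonds of the ring show a bond order of 1.20 for C8-N9 and a bond order of 1.58 for N4-N9. In terms of progress, N4-C3 stands at 69% of its change in bond order, and C3-C8 stands at 52% of its change in bond order. At the transition state, C3-C8 is less advanced than N4-C3. The two forming and breaking bonds have made 61% of their change in bond order on average at the transition state. As to how the path runs, along the path the bonds change in one stage. The blind forecast that the transition state would be central does not hold: this is a late transition state.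

The energies come last. What follows is electronic energy at ωB97M-V/def2-TZVP on geometries from B3LYP-D3(BJ)/def2-SVP in the gas phase wherever nothing else is named, with each barrier counted from the minimum at the reactant end of the path. The whole step comes to a reaction energy of -14.5 kcal/mol in electronic energy between the minima at the two ends of the path at ωB97M-V/def2-TZVP//B3LYP-D3(BJ)/def2-SVP in the gas phase. The climb comes out as a barrier of 63.0 kcal/mol in electronic energy above the minimum at the reactant end of the path at ωB97M-V/def2-TZVP//B3LYP-D3(BJ)/def2-SVP in the gas phase. The blind forecast of 33.0 kcal/mol for the barrier in electronic energy above the minimum at the reactant end of the path at ωB97M-V/def2-TZVP//B3LYP-D3(BJ)/def2-SVP in the gas phase came out 30.0 kcal/mol too low.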